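What can be trusted before any energy is in hand? Only the drawing. The diene `C[C:1]1=[CH:8][CH:7]=[CH:3]C1` is a five-membered carbon ring with a methyl group on C1, one end of the diene; the other end, C3, bears a hydrogen, and both ends are joined to the methylene group of the ring. The alkene `[CH2:9]=[C:5](C#N)C#N` has two cyano groups on C5 and an unsubstituted methylene end, C9.

Which atoms meet? The product `C[C@@:1]12[CH:8]=[CH:7][C@@H:3](C1)[C:5](C#N)(C#N)[CH2:9]2` shows it. C1-C9 forms and C3-C5 forms, so the methyl-bearing carbon is joined to the methylene end and the dicyano carbon to C3. C1-C8 drops to a single bond, C7-C3 drops to a single bond, C9-C5 drops to a single bond, and C8-C7 rises to a double bond. At the saddle point the reacting atoms form a ring of six atoms.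

How high is that saddle point, and how does the answer depend on the level that is asked? A convention has to stand before any number: the level is B3LYP-D3(BJ)/def2-SVP in the gas phase and the energies are given in electronic energy, unless something else is named; a barrier is counted from the separated molecules. The saddle point and the minima on both sides were optimised at this level, and every other level is a single point on those structures.

What does the geometry's own level say? It yields a 1.7 kcal/mol barrier in electronic energy above the separated molecules at B3LYP-D3(BJ)/def2-SVP in the gas phase. The product side lies at a reaction energy of -27.1 kcal/mol in electronic energy between the separate, relaxed molecules of the two sides at B3LYP-D3(BJ)/def2-SVP in the gas phase.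

What comes of keeping the name of the functional and exchanging the basis set? The single points give a 0.8 kcal/mol barrier in electronic energy above the separated molecules at B3LYP-D3(BJ)/6-31G(d)//B3LYP-D3(BJ)/def2-SVP in the gas phase, beside a reaction energy of -27.9 kcal/mol in electronic energy between the separate, relaxed molecules of the two sides at B3LYP-D3(BJ)/6-31G(d)//B3LYP-D3(BJ)/def2-SVP in the gas phase. As for the shift, going from B3LYP-D3(BJ)/def2-SVP to B3LYP-D3(BJ)/6-31G(d)//B3LYP-D3(BJ)/def2-SVP, in electronic energy in the gas phase, moves the barrier, counted from the separated molecules, by 0.9 kcal/mol, which counts as about the same.

And with the basis set kept and the other functional in place? Here the calculation finds a 5.0 kcal/mol barrier in electronic energy above the separated molecules at ωB97X-D/def2-SVP//B3LYP-D3(BJ)/def2-SVP in the gas phase, along with a reaction energy of -34.5 kcal/mol in electronic energy between the separate, relaxed molecules of the two sides at ωB97X-D/def2-SVP//B3LYP-D3(BJ)/def2-SVP in the gas phase. Against the level of the geometry, going from B3LYP-D3(BJ)/def2-SVP to ωB97X-D/def2-SVP//B3LYP-D3(BJ)/def2-SVP, in electronic energy in the gas phase, raises the barrier, counted from the separated molecules, by 3.2 kcal/mol.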